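Reaction for these notes: `C[C:4]1=[C:7](c2cccc(Cl)c2)[CH2:9][N:2]=[N:8][CH2:6]1>>C[C:4]([C:7](c1cccc(Cl)c1)=[CH2:9])=[CH2:6].[N:2]#[N:8]`.

Bonds to make and break, by label: C9-N2 and C6-N8 break, and the remaining changes all sit between atoms that are already joined. C9-C7 rises to a double bond, C4-C6 rises to a double bond, N8-N2 goes from double to triple, and C7-C4 drops to a single bond. As drawn, from left to right, this step is a retro-Diels-Alder loss of dinitrogen from a 3,6-dihydropyridazine to a diene.

Now the reactant, slowly. It is a six-membered ring with two neighbouring nitrogens joined by a double bond. Walking round it by label gives C4, C7, C9, N2, N8, C6, and back to C4. The one carbon-carbon double bond of this ring is C4-C7. C9 and C6 are methylene carbons, each holding two hydrogens. Each of them has one nitrogen as a neighbour: N2 sits on C9, N8 sits on C6. Neither nitrogen carries a hydrogen or a substituent.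

Substituents, as drawn: C4 bears a methyl group. C7 bears a chlorophenyl group, with the chlorine meta to the ring carbon attached to C7. C9 and C6 bear no group of their own, but each has a substituted neighbour: C6 is next to the methyl-bearing C4, and C9 is next to the chlorophenyl-bearing C7. The two carbons that lose their nitrogen are therefore different as drawn, even though both are plain methylene carbons.

Product side: one molecule becomes two. N2 and N8 leave as dinitrogen, bonded to each other alone by a triple bond. The carbon part is an open chain of four carbons reading C6, C4, C7, C9. C6 and C9 are now its terminal methylene ends, each double-bonded to its neighbour, and C4 and C7 are its two inner carbons, joined by a single bond. The methyl group stays on C4 and the chlorophenyl group stays on C7. None of their own bonds appears among the bonds that change, and every hydrogen stays on the carbon that held it in the reactant.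

How far a bond has come means the share that it has made of its change in Wiberg bond order between the path's two ends; energies are electronic, at B3LYP-D3(BJ)/def2-SVP, in the gas phase, counted from the minimum at the reactant end of the path. 11.7 kcal/mol is the barrier, -30.3 kcal/mol the reaction energy. The saddle point in numbers: C9-N2 1.80 Å (bond order 0.60) and C6-N8 1.90 Å (bond order 0.55). On the mean the two breaking bonds have come 40% of their way at the saddle point; the 274 steps of its class computed alike show a median of 38%, eight of ten between 35% and 41%: this step lies at the upper edge of that span, within a point of its end. These steps split at their median reaction energy, -31.5 kcal/mol: the more downhill half has its saddle points at a median of 38%, the other half at 39%: within a point of each other: in this class the two halves do not part; this step is of the less downhill half. Beside two other classes computed alike, from the most downhill on, each with its median reaction energy and the median of how far the bonds have come at its saddle points: this step's class, 274 steps: -31.5 kcal/mol, 38%; a six-electron ring closure of a dienylketene to a cyclohexa-2,4-dienone, 94 steps: -28.2 kcal/mol, 28%; a retro-hetero-Diels-Alder loss of carbon dioxide from a 3,6-dihydro-2-pyranone to a diene, 409 steps: -0.4 kcal/mol, 53%. In this step's class the bonds have come within 3 points of the class's median in eight of ten or more of the steps: so much to allow for on a next step of the class. With the geometries unchanged, a better level, ωB97M-V/def2-TZVP, gives this step a reaction energy of -35.4 kcal/mol. At ωB97M-V/def2-TZVP the median reaction energy for this step's class would be about -36 kcal/mol in place of -31.5 kcal/mol.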